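The forecaster could see the structures of the step, the bonds that change, the level and the medium; it could see no number of the calculation. The step as drawn is `[H]/[N:3]=[CH:8]/C.C[CH:1]([OH:4])[CH2:6]N>>C[CH:1]=[O:4].C[CH:8]([NH2:3])[CH2:6]N`. Here partner A is `C[CH:1]([OH:4])[CH2:6]N`, which bears C1, O4, C6 and H4, and partner B is `[H]/[N:3]=[CH:8]/C`, which bears N3 and C8. C8-C6 forms and N3-H4 forms, while C6-C1 breaks and H4-O4 breaks; C1-O4 rises to a double bond and C8-N3 drops to a single bond. The reacting atoms form a ring of six atoms at the transition state.

How high should the climb be? The forecaster reasoned that a carbon-carbon single bond must be cleaved inside a pericyclic ring and that this should be costly. It thought that the breaking bond would be strong and that the new carbonyl double bond and carbon-carbon bond would be only partly formed at the saddle point. It expected little charge separation for the surrounding groups to relieve. It judged that the amino group on C6 and the methyl on C1 would help only modestly. The forecaster concluded that the barrier should reflect these costs.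

What should H4 be doing at the saddle point? The forecaster reasoned that the unsubstituted imine nitrogen would be a reasonably basic acceptor for H4. It expected the hydroxyl bond to H4 to be stretched well beyond its resting length. It expected the new nitrogen-hydrogen bond to be partly made.

Where should the saddle point sit on the path? The forecaster pictured the two carbon-carbon bonds as midway through their change. It concluded that the saddle point should lie close to the middle of the path.

Now the energies. Energies are given in electronic energy at M06-2X/def2-TZVP//B3LYP-D3(BJ)/def2-SVP in the gas phase, unless something else is named, and a barrier is counted from the separated molecules. Over the whole step the balance is a reaction energy of -2.8 kcal/mol in electronic energy between the separate, relaxed molecules of the two sides at M06-2X/def2-TZVP//B3LYP-D3(BJ)/def2-SVP in the gas phase. For the climb itself, the calculation gives a 68.0 kcal/mol barrier in electronic energy above the separated molecules at M06-2X/def2-TZVP//B3LYP-D3(BJ)/def2-SVP in the gas phase. The blind forecast of 43.0 kcal/mol for the barrier in electronic energy above the separated molecules at M06-2X/def2-TZVP//B3LYP-D3(BJ)/def2-SVP in the gas phase lies 25.0 kcal/mol under the calculated value.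

What does H4 do? In the calculation, the nitrogen side shows N3-H4 measuring 1.02 Å at the product end of the path and N3-H4 measuring 1.08 Å at the transition state. The forecast of 1.30 Å for N3-H4 is 0.22 Å longer than the calculated value. Computed for the oxygen side are H4-O4 measuring 0.98 Å at the reactant end of the path and H4-O4 measuring 1.48 Å at the transition state. The forecast of 1.20 Å for H4-O4 is 0.28 Å shorter than the calculated value.

What do the carbon-carbon bonds do? The breaking bond has C6-C1 measuring 1.54 Å at the reactant end of the path and C6-C1 measuring 2.23 Å at the transition state. The optimised structure has the forming bond as C8-C6 measuring 2.49 Å, and the path carries it on to C8-C6 measuring 1.54 Å at the product end of the path.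

How far has each bond come at the saddle point? The path runs in one stage. Bond orders are Wiberg bond orders in the IAO basis and charges are IAO charges, at B3LYP-D3(BJ)/def2-SVP. For the two carbon-carbon bonds, C8-C6 has made 28% of its change in bond order at the transition state, and C6-C1 has made 56% of its change in bond order. The forming bond, C8-C6, thus falls short of the midway point that the forecaster pictured. At the hydrogen, N3-H4 has made 71% of its change in bond order, and H4-O4 has made 74% of its change in bond order. In bond orders, the bond order of C8-C6 at the transition state, 0.27, is smaller than that of N3-H4, 0.69, and the bond order of C6-C1 at the transition state, 0.43, is larger than that of H4-O4, 0.20. The calculation also has C1-O4 with a bond order of 1.49 at the transition state and C8-N3 with a bond order of 1.49. On average the four forming and breaking bonds stand at 57% of their change in bond order, with a synchronicity of 0.82 at the transition state. The blind forecast that the transition state would be central holds: this is a central transition state.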